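`COC[CH2:3][C:9][O:1]C`

A methoxy group sits on the reacting carbon C9, and a methoxymethyl group sits on its neighbour C3, in the reaction `COC[CH2:3][C:9][O:1]C>>COC/[CH:3]=[CH:9]/[O:1]C`.

The step drawn here, read from left to right, is a 1,2-shift of hydrogen in a singlet carbene.

Which atom is the carbene carbon? It is C9, drawn with bonds to two atoms alone: C3 and the oxygen O1. It bears no hydrogen. O1 links it to a methyl group, and O1 with that methyl group makes up the methoxy group on the carbene carbon.

What does C3 bear? Four atoms: C9, the hydrogen H3, a second hydrogen without a label, and the methylene carbon of the methoxymethyl group. All four are drawn with single bonds to C3.

How far does the rest of the molecule reach? The methylene carbon on C3 holds the second oxygen, and that oxygen holds the second methyl group. This oxygen carries no label, and none of the bonds from the methylene carbon outward changes. The chain is open in both drawings, with no ring on either side.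

Which bonds to hydrogen change? H3 is the one hydrogen involved. The bond H3-C3 breaks and the bond H3-C9 forms, so this hydrogen passes from C3 to the adjacent carbon C9. The unnamed hydrogen stays on C3.

What is new in the product? C3-C9 rises to a double bond. C9 now bears the former H3 and O1, C3 bears its remaining hydrogen and the methoxymethyl group, and the drawing places O1 and the methoxymethyl group trans to each other across the new double bond. Each side of the reaction is one molecule of five carbons, two oxygens and ten hydrogens.

Both barriers count from the reactant at its lowest located minimum, at B3LYP-D3(BJ)/def2-SVP, with geometries and harmonic frequencies of that level, as an ideal gas at 298.15 K and 1 atm; in this class one molecule passes through the saddle point. A Gibbs free energy of activation adds to the electronic barrier the changes in zero-point energy, thermal enthalpy and, times minus the temperature, entropy. The barrier goes from 22.3 kcal/mol in electronic energy to 19.9 kcal/mol in free energy: by -2.4 kcal/mol. Four in five of 117 counted reactions of the class show a correction from -2.6 kcal/mol to -0.8 kcal/mol, median -1.6 kcal/mol; here it lies inside that range. What to try on a further reaction of the class: take off 1.6 kcal/mol, allow a margin of 1.0 kcal/mol; at least four cases in five stayed inside that. Here: 20.7 kcal/mol with the median correction, 19.9 kcal/mol by the calculation: 0.8 kcal/mol apart, inside the margin.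

How often such an estimate holds was counted on some computed cases of the class; for further cases it may hold less often.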